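In the reaction `O=c1c(c(n(COCCO)c([nH]1)=O)[C:9]#[CH:5])C.c1(C[N:8]=[N+:6]=[N-:1])ccc(cc1)F>>O=c1c(c(n(c(=O)[nH]1)COCCO)-[c:9]1[n:8]([n:6][n:1][cH:5]1)Cc1ccc(cc1)F)C`, the alkyne carbon C9 of the substrate is bonded to a ring carbon of the uracil, and C5 bears a hydrogen. That ring carbon stands between the carbon carrying the methyl group and the nitrogen carrying the hydroxyethoxymethyl chain. In the fluorobenzyl azide, N8 carries the benzylic methylene, N6 is the central nitrogen and N1 is the terminal one. Between reactants and product, C5-N1 and C9-N8 form, and the product holds C9, C5, N1, N6 and N8 in one ring. The drawing shows a cycloaddition of an azide to a terminal alkyne that gives the 1,5-triazole.

The forecaster was given the structures, the bonds that change, the method and the questions, and no number. The forecaster expected the cost of bending to be the main source of the barrier, with the azide bending at N6 and the alkyne bending away from linearity. The forecaster reasoned that the uracil ring should help a little as a moderate electron acceptor. The forecaster expected some repulsion between N8 and the groups flanking C9. The forecaster expected the partners to be well bound before reaction and to lose part of that binding at the transition state. The forecaster reasoned that C5 meeting N1 should run ahead as the unhindered end. The forecaster reasoned that the C9-N8 contact should lag because of the substituents on both partners. The forecaster argued that the polarised alkyne should disfavour early attack at C9. The neural network potential OrbMol v2 gave coordinates and energies. The potential approximates ωB97M-V with def2-TZVPD. A small network taught on similar steps at the potential's target DFT level corrected geometries and energies alike.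

Now the geometry of the transition state. The optimised structure has C5-N1 of length 2.05 Å and C9-N8 at 2.19 Å at the saddle. The forecast of 2.05 Å for C5-N1 came out right to the printed digit. As for the other contact, the forecast of 2.28 Å for C9-N8 came out 0.09 Å too long.

How far have the bonds changed in this one picture? GFN2-xTB supplied charges and Wiberg bond orders. The forming bonds stand at C5-N1 with a bond order of 0.33 at the saddle point and C9-N8 with a bond order of 0.22. The link between the alkyne carbons shows C5-C9 with a bond order of 2.51. The azide chain shows N8-N6 with a bond order of 1.49 and N6-N1 with a bond order of 2.04.

Then the energy of the step. Counting starts at the two partners' complex, in gas-phase electronic energy. The calculation finds a barrier that comes to 23.7 kcal/mol. The blind guess of 23.0 kcal/mol for the barrier turned out 0.7 kcal/mol too low. Last comes a reaction energy of -66.2 kcal/mol between the path's two minima. A single arrangement and conformer of the partners was followed, and a lower one may exist.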